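Start with the drawing and read off what sits on the reacting atoms: `C[C:2]([CH3:5])=[C:6](C)[N-:10][N+:8]#[C:3]c1cccc([N+](=O)[O-])c1>>C[C:2](=[CH2:5])/[C:6](C)=[N:10]\[N:8]=[CH:3]\c1cccc([N+](=O)[O-])c1`. What does C3 carry? It has one substituent, a phenyl ring with a nitro group in the meta position, and a triple bond joins C3 to N8. What lies at the other end of the chain? C5 is a methyl carbon on C2, and H5 is one of its three hydrogens. C2 carries a second methyl group and is double-bonded to C6, which bears a methyl group of its own and N10. You can also read off the formal charges in the reactant: minus on N10 and plus on N8.

The step drawn here, read from left to right, is a [1,6] shift of hydrogen from a methyl group, cis to the dipole on the far carbon of the vinyl group, to the nitrile carbon of an N-vinyl nitrile imine, giving an azine. This shift is one of two rival steps of this nitrile imine, and this calculation does not show it to beat the other, ring closure to a 4H-pyrazole.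

How far apart are the two carbons that share H5? Count along the chain from C5 through C2, C6, N10 and N8 to C3, and you reach six atoms. Which bonds to hydrogen change? H5-C5 breaks and H5-C3 forms. What do you find new in the azine `[CH2:5]=[C:2](C)/[C:6](C)=[N:10]\[N:8]=[CH:3]\c1cccc([N+](=O)[O-])c1`? It is a neutral molecule, with the formal charges on N8 and N10 gone. C5 is now a methylene end: C5-C2 rises to a double bond, and C2-C6 drops to a single bond. C6-N10 rises to a double bond. N8-C3 is a double bond in place of the triple bond, and C3 bears the former H5 beside its ring.

Both barriers are electronic energies in the gas phase, counted from the reactant at its lowest located minimum, on geometries from B3LYP-D3(BJ)/def2-SVP. At B3LYP-D3(BJ)/def2-SVP this step's barrier is 22.8 kcal/mol, at B3LYP-D3(BJ)/def2-TZVP 23.1 kcal/mol: a move by +0.3 kcal/mol. Computed alike, 99 steps of its class show a median move of +0.5 kcal/mol; eight of ten of those steps lie between +0.3 kcal/mol and +1.0 kcal/mol: this step lies at the lower edge of that span. In the median the class hardly moves, by +0.5 kcal/mol: what matters is the allowance; take what B3LYP-D3(BJ)/def2-SVP gives for the barrier of a next step computed alike, add the class's median, and the result estimates the B3LYP-D3(BJ)/def2-TZVP barrier within an allowance of 0.5 kcal/mol: in eight of ten cases or more a counted step stayed within the allowance. With nothing added this step's barriers at B3LYP-D3(BJ)/def2-SVP and at B3LYP-D3(BJ)/def2-TZVP lie 0.3 kcal/mol apart; counting the median in, the sum is 23.3 kcal/mol, the distance 0.2 kcal/mol: within the allowance. This step is one of the 99 steps counted.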